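The reactant `[H]/N=[C:5](\C)[NH:4]N[CH:1]=[O:8]` is an open chain. C5 carries a methyl group and an imine nitrogen and is bonded to N4. N4 bears one hydrogen and is joined to a second nitrogen, and that nitrogen holds the formyl group made of C1 and O8. The product `[H]/N=[C:5](\C)[O:8][CH:1]1N[NH:4]1` keeps the methyl group and the imine nitrogen on C5, but C5 now sits on O8, and C1, N4 and the second nitrogen make up a three-membered ring. Set side by side, the two drawings call for three changes. N4-C1 forms and closes the small ring. C5-O8 forms. N4-C5 breaks. The carbon-oxygen double bond of the formyl group is drawn as a single bond in the product. The four reacting atoms, C1, O8, C5 and N4, make up a ring of four atoms at the saddle point.

What would one expect from the drawings alone? The forecaster reasoned that both hydrazine nitrogens are delocalised into their neighbouring groups in the reactant, and that the product would give this up. It reasoned that a tight four-centre arrangement with three bonds changing at once should be costly, so it expected a barrier beyond thermal reach. On the geometry, the forecaster argued that attack of the N4 lone pair on the formyl carbon would be the natural motion. It reasoned that this attack should build negative character on O8, which would draw C5 over. The forecaster concluded that the new ring bond should be further developed than the old bond of N4 is broken, and it guessed lengths for both.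

The geometry of the saddle point comes next. The calculation gives lengths of 1.47 Å for N4-C1 and 1.84 Å for C5-O8 and 1.82 Å for N4-C5 at the transition state. For the ring-closing bond, the forecast of 1.85 Å for N4-C1 came out 0.38 Å too long. For the bond that is given up, the forecast of 1.95 Å for N4-C5 came out 0.13 Å too long, which counts as a hit.

Lengths alone leave open how much of each bond is present, and for that question the bond orders are of Wiberg's kind, in the IAO basis and the charges are IAO charges, at B3LYP-D3(BJ)/def2-SVP on the data set's geometries. The calculation gives a bond order of 0.86 for N4-C1 at the transition state and a bond order of 0.51 for N4-C5. Taken as shares of the whole change, N4-C1 has made 85% of its change in bond order, and N4-C5 has made 54% of its change in bond order. On these two bonds, the blind forecast that N4-C1 would be further along than N4-C5 at the transition state holds: at the transition state, N4-C1 is further along than N4-C5. For the new bond to oxygen the calculation gives a bond order of 0.44 for C5-O8 at the transition state, and C5-O8 has made 41% of its change in bond order. The former carbonyl bond keeps a bond order of 1.17 for C1-O8. Where does the charge sit in the four-membered ring? The calculation finds O8 with a charge of -0.53 e and N4 with a charge of -0.21 e, beside C1 with a charge of 0.30 e and C5 with a charge of 0.35 e. As to the position of the saddle point between the two sides, on average the three forming and breaking bonds stand at 60% of their change in bond order, and this is a central transition state.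

Only now do the energies come in, and a convention is needed: barriers are counted from the reactant as the data set optimised it on its own; unless something else is named they are given in electronic energy, in the gas phase, at B3LYP-D3/TZVP. The energies are the RGD1 data set's own, at B3LYP-D3/TZVP; the set assigned the saddle point to this reaction with a trained classifier and reports no path followed from it at a DFT level; bond orders and charges are ours, at B3LYP-D3(BJ)/def2-SVP on the data set's geometries. What is shown below is thus the height of a stationary point and its assignment as just described. The calculation gives a barrier of 84.2 kcal/mol in electronic energy at B3LYP-D3/TZVP in the gas phase (above the reactant as the data set optimised it on its own). On the height, the blind forecast of 55.0 kcal/mol for the barrier in electronic energy at B3LYP-D3/TZVP in the gas phase (above the reactant as the data set optimised it on its own) came out 29.2 kcal/mol too low. The two sides compare through a reaction energy of 35.7 kcal/mol in electronic energy at B3LYP-D3/TZVP in the gas phase (between the molecules of the two sides, each as the data set optimised it on its own). For the back reaction, which opens the three-membered ring again, the calculation gives a reverse barrier of 48.5 kcal/mol in electronic energy at B3LYP-D3/TZVP in the gas phase (above the product as the data set optimised it on its own).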